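In `C/[N:9]=[CH:4]/[CH:5]=[CH:8]\[O:2][C:6](=O)c1cccc(Cl)c1>>C[N:9](/[CH:4]=[CH:5]\[CH:8]=[O:2])[C:6](=O)c1cccc(Cl)c1`, N9-C6 forms and O2-C6 breaks. As drawn, from left to right, this step is a 1,5-shift of an acyl group from oxygen to nitrogen. Notes to self, reading the reactant along its chain: a methyl group sits on N9, and N9 has a double bond to C4. C4 bears one hydrogen and a single bond to C5. C5 and C8 each bear one hydrogen and share a double bond. C8 holds O2 by a single bond, and O2 carries the acyl carbon C6. That makes the molecule an imine at one end and an enol ester at the other, with the two double bonds joined through C4-C5. As drawn, the methyl group and C5 are trans across N9-C4, while C4 and O2 are cis across C5-C8. C6 bears a carbonyl oxygen and a benzene ring with a chlorine meta to the point of attachment, and both stay on C6 from left to right. Reactant and product are isomers, neither has a formal charge, and no hydrogen changes its atom. Four further bonds change order along the chain: N9-C4 drops to a single bond, C4-C5 rises to a double bond, C5-C8 drops to a single bond, and C8-O2 rises to a double bond. The product is an amide: N9 bears the methyl group, C6 and C4, all by single bonds. C4-C5 is its new carbon-carbon double bond, drawn with N9 and C8 cis, and C8 is now an aldehyde carbon with O2 as its carbonyl oxygen. Counted from the reactant at its lowest located minimum: electronic energies, gas phase, geometries from B3LYP-D3(BJ)/def2-SVP throughout. This step's barrier is 12.1 kcal/mol at B3LYP-D3(BJ)/def2-SVP and 13.7 kcal/mol at ωB97M-V/def2-TZVP: it moves by +1.6 kcal/mol. Eight of ten of the 96 steps of its class computed alike show a move between +1.2 kcal/mol and +3.1 kcal/mol, with a median of +2.3 kcal/mol: this step lies inside that span. In eight of ten or more of these steps the class's median, added to the barrier at B3LYP-D3(BJ)/def2-SVP, gave the barrier at ωB97M-V/def2-TZVP to within 1.1 kcal/mol: on a next step of the class computed alike allow for that much. On this step itself 12.1 kcal/mol with the median added gives 14.4 kcal/mol, 0.7 kcal/mol from the 13.7 kcal/mol at ωB97M-V/def2-TZVP: within that allowance; without the median added the miss is 1.6 kcal/mol; this step is itself among the 96 steps counted.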